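The diene `[CH2:3]=[CH:4][C:7](=[CH2:5])C` carries one methyl group, on C7, one of its two inner carbons. Its two ends have different neighbours: C5 stands directly on C7, whereas C3 stands on C4, a carbon with one hydrogen and no methyl group. The thioketone `C[C:1](C)=[S:2]` has two methyl groups on C1, and C1 is double-bonded to S2. This molecule thus offers a carbon end with two methyl groups and a sulfur end with none.

Each end of the thioketone can meet either end of the diene, and this gives a fork. The path named sulfur far from inner substituent is drawn as `C[C:7]([CH:4]=[CH2:3])=[CH2:5].C[C:1](C)=[S:2]>>C[C:7]1=[CH:4][CH2:3][S:2][C:1](C)(C)[CH2:5]1`. There, C5-C1 forms and C3-S2 forms, and the product is `C[C:7]1=[CH:4][CH2:3][S:2][C:1](C)(C)[CH2:5]1`, in which S2 stands between C3 and C1, while C5 links C1 to C7. The path named sulfur near inner substituent is drawn as `C[C:7]([CH:4]=[CH2:3])=[CH2:5].C[C:1](C)=[S:2]>>C[C:7]1=[CH:4][CH2:3][C:1](C)(C)[S:2][CH2:5]1`. There, C3-C1 forms and C5-S2 forms, and the product is `C[C:7]1=[CH:4][CH2:3][C:1](C)(C)[S:2][CH2:5]1`, in which S2 stands between C1 and C5, while C3 links C1 to C4. Both products as drawn are rings of six atoms, one sulfur and five carbons. Two new bonds form on each path, and the names record where the sulfur ends up relative to the methyl-bearing carbon. On both paths C1-S2, C3-C4 and C5-C7 each drop to a single bond, and C7-C4 rises to a double bond.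

Three questions are open. Where on the way from reactants to product does each transition state stand? What barrier does each path have? In what do the two transition states differ?

For what follows on bonds and atoms, bond orders are Wiberg bond orders in the IAO basis and charges are IAO charges, at B3LYP-D3(BJ)/def2-SVP. On the position of the transition states along the way, the transition state is early in both paths.

The energies come next. The level is ωB97M-V/def2-TZVP//B3LYP-D3(BJ)/def2-SVP in the gas phase, the energies are given in electronic energy and a barrier is counted from the separated molecules, unless something else is named. Both paths start from the same two molecules, and in the calculation the barrier in electronic energy above the separated molecules at ωB97M-V/def2-TZVP//B3LYP-D3(BJ)/def2-SVP in the gas phase on the sulfur near inner substituent path, 15.4 kcal/mol, and that on the sulfur far from inner substituent path, 14.7 kcal/mol, are about the same. Set side by side, the barrier in electronic energy above the separated molecules at ωB97M-V/def2-TZVP//B3LYP-D3(BJ)/def2-SVP in the gas phase of the sulfur far from inner substituent path and that of the sulfur near inner substituent path lie 0.7 kcal/mol apart, which counts as about the same. For the verdict between the two, the sulfur far from inner substituent path and the sulfur near inner substituent path lie too close to name a winner.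

What remains is the comparison of the transition states themselves. The two paths are about the same in the mean share of their change in bond order that the two forming bonds have made, the charge on C1 and the synchronicity, all at the transition state. The charges on the separate atoms can still be set beside each other. On the sulfur far from inner substituent path, C5 is the carbon bound for C1, and C3 is the carbon bound for S2. Of the atoms at the ends of the new bonds, the calculation has C5 with a charge of -0.27 e at the transition state of the sulfur far from inner substituent path, C3 with a charge of -0.23 e and S2 with a charge of -0.12 e. On the sulfur near inner substituent path the two ends of the diene exchange these roles. The optimised structure of that path has C3 with a charge of -0.26 e at the transition state of the sulfur near inner substituent path, C5 with a charge of -0.25 e and S2 with a charge of -0.10 e.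

How do the two new bonds of this path, C5-S2 and C3-C1, stand to each other? At the transition state of the sulfur near inner substituent path, C5-S2 and C3-C1 are about equally far along.

The two ring products are the next thing to compare. Computed for these, the reaction energy in electronic energy between the separate, relaxed molecules of the two sides at ωB97M-V/def2-TZVP//B3LYP-D3(BJ)/def2-SVP in the gas phase on the sulfur near inner substituent path, -40.2 kcal/mol, and that on the sulfur far from inner substituent path, -40.4 kcal/mol, are about the same. For the barriers once more, the barrier in electronic energy above the separated molecules at B3LYP-D3(BJ)/def2-SVP in the gas phase on the sulfur near inner substituent path, 8.7 kcal/mol, and that on the sulfur far from inner substituent path, 8.1 kcal/mol, are about the same.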